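`Fc1cc(F)cc([CH2:6]/[CH:9]=[CH:11]\[CH:1]=[CH:8]/[CH:2]=[CH2:10])c1`

The question is which bonds change in this step, between which atoms, and how high its barrier is. C6 carries a phenyl ring with two fluorine atoms, each meta to the ring carbon bonded to C6; it also carries H6, a second hydrogen and the chain that begins at C9. The other end of that chain is C10, a methylene end with two hydrogens. The reaction as drawn is `Fc1cc(F)cc([CH2:6]/[CH:9]=[CH:11]\[CH:1]=[CH:8]/[CH:2]=[CH2:10])c1>>Fc1cc(F)cc(\[CH:6]=[CH:9]/[CH:11]=[CH:1]\[CH:8]=[CH:2]/[CH3:10])c1`. As drawn, from left to right, this step is a [1,7]-sigmatropic hydrogen shift.

The reactant is a conjugated triene running C9, C11, C1, C8, C2, C10, with double bonds between C9 and C11, between C1 and C8, and between C2 and C10. The two inner double bonds are drawn cis. C6 is a saturated carbon standing between the aryl ring and this triene. Seven carbons, from C6 to C10, lie along the path of H6. The H6-C6 bond breaks and the H6-C10 bond forms. The double bonds of the chain shift by one position: C6-C9 rises to a double bond, C11-C1 rises to a double bond and C8-C2 rises to a double bond, while C9-C11 drops to a single bond, C1-C8 drops to a single bond and C2-C10 drops to a single bond. The fluorine atoms and the ring atoms of the aryl group take part in none of these changes. The product holds a new triene running from C6 to C2, conjugated with the aryl ring as drawn. C6 now bears the aryl ring and one hydrogen, and C10 is a methyl group that holds the former H6. All three double bonds are drawn cis.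

Electronic energies in the gas phase, barriers from the reactant at its lowest located minimum; both levels on geometries from B3LYP-D3(BJ)/def2-SVP. Between B3LYP-D3(BJ)/def2-SVP and ωB97M-V/def2-TZVP this step's barrier moves by +6.6 kcal/mol: from 19.6 kcal/mol to 26.2 kcal/mol. The class's own record, 151 steps computed alike: a median move of +6.5 kcal/mol, eight of ten from +5.7 kcal/mol to +7.3 kcal/mol: this step lies inside that span. What to allow for on a next step of this class computed alike: 0.8 kcal/mol around the barrier at B3LYP-D3(BJ)/def2-SVP with the class's median added, as in eight of ten or more of these steps. On this step itself 19.6 kcal/mol with the median added gives 26.1 kcal/mol, 0.1 kcal/mol from the 26.2 kcal/mol at ωB97M-V/def2-TZVP: within that allowance.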